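`CC(=O)OC[C:1]1=[C:6](Cl)[C:10](=[O:7])[C:5](=[O:4])[O:8]1`

C1 carries a methylene arm capped with an acetate ester, and C6, its double-bonded neighbour, carries chlorine. Next to C6 stands the ketone carbon C10 with its oxygen O7, then the carbonyl carbon C5 with its oxygen O4, and the ring oxygen O8 links C5 back to C1. Counted round, the ring as drawn has five atoms, four carbons and one oxygen. So C5 is the carbonyl of a cyclic ester, and it sits directly against a second carbonyl.

The reaction as drawn is `CC(=O)OC[C:1]1=[C:6](Cl)[C:10](=[O:7])[C:5](=[O:4])[O:8]1>>CC(=O)OC[C:1]([C:6](Cl)=[C:10]=[O:7])=[O:8].[C-:5]#[O+:4]`.

Read the two sides against each other, and the action centres on C5. O8-C5 breaks and C5-C10 breaks, so C5 leaves with O4 as carbon monoxide, and C5-O4 rises to a triple bond. With two bonds gone at that one carbon, the ring is open. O8 is left bonded to C1 alone, and O8-C1 rises to a double bond, which makes C1 a ketone carbon. C6-C1 drops to a single bond. C10-C6 rises to a double bond, and C10, which holds on to O7, ends as the middle carbon of a ketene, with chlorine on its end carbon C6. C1 stays bonded to the methylene arm, so the new ketone carbon lies between the ketene and the ester arm. One ring goes in; one open chain and one small molecule come out. A chemist planning around this ring wants to know how high the pass to that open chain is.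

Each number in a solvent rests on single points at the gas-phase geometries, in electronic energy at B3LYP-D3(BJ)/def2-SVP, and is set against the gas phase; the barrier is counted from the minimum at the reactant end of the path; up to 0.5 kcal/mol counts as about the same.

The calculation finds a barrier of 30.1 kcal/mol in the gas phase for this step.

Acetonitrile raises the barrier by 2.9 kcal/mol in the conductor-like model and raises it by 4.4 kcal/mol in SMD.

The chlorine on C6 stays on that carbon across the step.

Toluene raises the barrier by 1.6 kcal/mol in the conductor-like model and raises it by 2.6 kcal/mol in SMD.

The acetate arm on C1 comes through the step whole.

In the conductor-like model the barrier comes out 1.3 kcal/mol higher in acetonitrile than in toluene.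

Charges are IAO charges.

The labelled atoms are the ring atoms C1, C6, C10, C5 and O8 and the carbonyl oxygens O4 and O7, and at them O8-C5 and C5-C10 break, O8-C1 and C10-C6 rise to double bonds, C6-C1 drops to a single bond and C5-O4 rises to a triple bond.

Signs aside, the labelled atoms bear about as much charge at the transition state as at the reactant end of the path.

Of every 100 steps computed alike whose labelled atoms bear about as much charge, signs aside, at the transition state, acetonitrile in the conductor-like model lowers the barrier in 51, leaves it about the same in 33 and raises it in 16: this step is one of the 16 with the higher barrier; in SMD acetonitrile raises this step's barrier.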